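In `[H]/N=C(/C)C(C)[CH:1](N)[OH:4]>>[H]/N=C(/C)C(C)[C:1](N)=[O:4].[H][H]`, which ring of atoms do the bonds change in, and what does each of those atoms bear?

The ring of the reacting atoms at the saddle point has four members: C1, H1, H4 and O4. The class of this step gathers steps that start from one molecule, drawn from two public data sets and recomputed at one level, in each of which, as here, a hydrogen-hydrogen bond forms, a carbon-hydrogen bond breaks, a hydrogen-oxygen bond breaks and a carbon-oxygen single bond becomes a double bond. Membership goes by the changing bonds and by which of them share an atom, not by what else the molecule bears; the largest member has 9 non-hydrogen atoms.

Now take the molecules one at a time. The reactant, `[H]/N=C(/C)C(C)[CH:1](N)[OH:4]`, is an open chain, and its drawing holds no ring. C1 stands at one end of that chain and bears four groups: the hydrogen H1, a hydroxyl group made up of O4 and H4, an amino group, and the next carbon of the chain. That neighbouring carbon bears a methyl group and a hydrogen. It is joined to an imine carbon, which bears a second methyl group and a double bond to a nitrogen carrying one hydrogen. H1 on C1 and H4 on O4 lie at the two ends of the C1-O4 bond.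

Two bonds break in this step: C1-H1 and O4-H4. H4-H1 forms, and C1-O4 rises to a double bond. The products are `[H]/N=C(/C)C(C)[C:1](N)=[O:4]`, an amide in which C1 now bears the doubly bonded O4, the amino group and the chain carbon, and in which O4 bears no hydrogen, and dihydrogen, `[H][H]`, which holds the new bond.

The two barriers told here count from the minimum at the reactant end of the path; in this class one molecule passes through the saddle point; all at B3LYP-D3(BJ)/def2-SVP, geometries and harmonic frequencies too, as an ideal gas at 298.15 K and 1 atm. The Gibbs free energy of activation is the electronic barrier plus the changes in zero-point energy and thermal enthalpy, plus the entropy term, which is minus the temperature times the change in entropy. This step's barrier goes from 66.0 kcal/mol in electronic energy to 60.8 kcal/mol in free energy: by -5.2 kcal/mol. Among 102 steps of this class the correction runs from -6.9 kcal/mol to -5.4 kcal/mol in four cases of five, with -5.9 kcal/mol as its median; the step told here lies over that range. With 5.9 kcal/mol taken off, the electronic barrier met the barrier in free energy within 1.0 kcal/mol in at least four of five counted steps; the same serves for a further step of the class. Here: 60.1 kcal/mol with the median correction, 60.8 kcal/mol by the calculation: 0.7 kcal/mol apart, inside the margin; the margin is the longer of that range's two sides from the median, so a step beyond the end nearer the median can still lie inside it.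

How often such an estimate holds was counted on some computed cases of the class; for further cases it may hold less often.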